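In the reaction as drawn, `C1(=O)[C@H](C(C)=NN1c1ccc(C(O)=O)cc1)CCC(N(c1c([N+](=O)[O-])cc(C)c(C)[c:1]1)C[CH:2]=[CH2:9])=O>>c1(N2N=C([C@@H](C2=O)CCC(N2c3[c:1](c(C)c(C)cc3[N+](=O)[O-])[CH2:9][CH:2]C2)=O)C)ccc(C(O)=O)cc1`, C1 is the aryl ring carbon that carries the unpaired electron. One of its ring neighbours bears a methyl group, and the other bears the amide nitrogen. A nitro group sits on the next ring carbon beyond that nitrogen-bearing carbon. The same amide nitrogen carries the allyl group, in which a methylene carbon links the nitrogen to C2, and C2 is double-bonded to the terminal carbon C9. The change drawn is an attack of an aryl radical on an allyl group that closes a six-membered ring. The new bond is C9-C1, and C9-C2 turns into a single bond, so the product has its unpaired electron on C2. The new ring holds C1, C9, C2, the allyl methylene carbon, the amide nitrogen and the aryl carbon bearing that nitrogen.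

The drawn structures fix which atoms must bond, and they leave open what this costs in energy. How far apart are C9 and C1 in the transition state, and how long is C9-C2 there? The optimised structure shows C9-C1 measuring 2.30 Å in the transition state, against C9-C1 measuring 1.51 Å at the end of the path. The other bond shows C9-C2 of length 1.32 Å at the start of the path, C9-C2 measuring 1.35 Å in the transition state and C9-C2 measuring 1.49 Å at the path's end.

What is the barrier, and where does the step finish in energy? For the energies, values are gas-phase electronic energy, counted from the minimum on the reactant side. Behind both geometries and energies stands the neural network potential OrbMol v2. The calculation arrives at a barrier that comes to 6.1 kcal/mol. For the step as a whole, it gives a -36.2 kcal/mol reaction energy between the two end minima. The barrier belongs to one starting conformer. The potential imitates ωB97M-V with def2-TZVPD.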